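Notes to self on this one. The forecaster could see the structures, the bonds that change, the level and the medium. It could see no number of the calculation.

The reaction as drawn: `c1(n[c:8]([Cl:9])cc(n1)C)-c1ccncc1.[O-:2][c:1]1ccccc1>>[O:2]([c:8]1cc(nc(n1)-c1ccncc1)C)[c:1]1ccccc1.[Cl-:9]`.

As drawn, the step is an attack of an anion on a halogen-bearing aromatic carbon.

Reading the drawing: the substrate is a six-membered ring with two nitrogens. C8 carries Cl9 and has one ring nitrogen as a neighbour. The ring carbon between the two nitrogens carries a pyridine ring, and another ring carbon carries a methyl group. The phenoxide has its negative charge on O2, which is bonded to C1. C8-O2 forms and C8-Cl9 breaks. In the product O2 bridges C1 and C8, and chloride stands apart as the second product.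

From the structures alone, the forecaster reasoned that both ring nitrogens could take up negative charge as the oxygen added. Phenoxide should be a rather weak nucleophile, and chloride should be a good leaving group. The forecaster judged that an addition intermediate would be poorly bound relative to loss of chloride. It expected a single transition state to control the step. That structure should have the carbon-oxygen bond largely formed and the carbon-chlorine bond stretched. The forecaster pictured the forming carbon-oxygen bond as above its final length. It reasoned that charge would have to move out of the delocalized phenoxide, so the barrier should be real. It expected the activated ring to keep that barrier down.

Now the numbers. A neural network potential named OrbMol v2 produced both geometries and energies. Counting starts at the partners' complex, in gas-phase free energy (298 K and 1 atm, Grimme's treatment of low modes), where nothing else is named.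

How high is the climb? The calculation arrives at a 10.3 kcal/mol barrier. The blind forecast of 13.0 kcal/mol for the barrier lies 2.7 kcal/mol over the calculated value. The energy balance of the step is a reaction energy of -22.6 kcal/mol, from one end of the path to the other, with the products together as one complex. The path was traced from a single starting conformer.

Next, the saddle point itself. GFN2-xTB gave the Wiberg bond orders and the charges. On the charges, the phenoxide has given up charge at the saddle point, and the substrate has taken up charge at the saddle point. For the two bonds drawn as changing, the computed structure has a C8-O2 bond order of 0.41 in the transition state and a C8-Cl9 bond order of 0.89. The phenoxide's own oxygen bond comes in at a C1-O2 bond order of 1.21.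

Then the lengths. The oxygen bond spans a C8-O2 distance of 1.36 Å at the end of the path and a C8-O2 distance of 1.88 Å in the transition state. The guess of 1.87 Å for C8-O2 is 0.01 Å shorter than the calculated value.

On the chlorine side come a C8-Cl9 distance of 1.74 Å at the start of the path and a C8-Cl9 distance of 1.79 Å in the transition state. The forecast of 2.00 Å for C8-Cl9 is 0.21 Å longer than the calculated value. The potential aims to copy ωB97M-V with def2-TZVPD. The energy of the saddle point was lowered by three tenths of a kcal/mol, a shift fitted to DFT on similar steps.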